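What sits at the reacting atoms in `[BH3-:1][NH3+:4].C1CC([N:9]=[CH2:5])C1>>[BH2:1][NH2:4].C1CC([NH:9][CH3:5])C1`? Boron B1 carries H1 and two further hydrogens, nitrogen N4 carries H4 and two further hydrogens, and these two atoms are bonded to each other, with formal charges of minus on boron and plus on nitrogen. In the second molecule, the methylene end C5 is double-bonded to N9. N9 also carries a four-membered carbon ring.

As drawn, from left to right, this step is a transfer of two hydrogens from an amine borane to an imine.

Which bonds change? B1-H1 breaks and H1-C5 forms, which carries H1 from boron to carbon. H4-N4 breaks and H4-N9 forms, which carries H4 from one nitrogen to the other. C5-N9 drops to a single bond.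

What do the products bear? C5 now bears three hydrogens, N9 bears the former H4, and B1 and N4 now bear two hydrogens each and no formal charge.

Geometries from B3LYP-D3(BJ)/def2-SVP; on them electronic energies in the gas phase, barriers from the separated molecules. +4.6 kcal/mol: by so much this step's barrier moves from B3LYP-D3(BJ)/def2-SVP, 4.6 kcal/mol, to B3LYP-D3(BJ)/def2-TZVP, 9.2 kcal/mol. Computed alike, 122 steps of its class show a median move of +4.6 kcal/mol; eight of ten are found in the span from +4.1 kcal/mol to +5.8 kcal/mol: this step lies inside that span. Take what B3LYP-D3(BJ)/def2-SVP gives for the barrier of a next step computed alike, add the class's median, and the result estimates the B3LYP-D3(BJ)/def2-TZVP barrier within an allowance of 1.2 kcal/mol: it held in eight of ten or more of these steps. Left as they are, this step's two barriers are 4.6 kcal/mol apart; the median puts the sum at 9.2 kcal/mol, a distance of 0.0 kcal/mol: within the allowance. This step belongs to the 122 steps counted.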